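I start at the reactant end, with two molecules and every bond as drawn. The reaction is `C[C:6](=[CH2:7])[CH:8]=[O:4].c1coc([CH:2]=[CH2:1])c1>>C[C:6]1=[CH:8][O:4][C@H:2](c2ccco2)[CH2:1][CH2:7]1`.

As drawn, from left to right, this step is a hetero-Diels-Alder reaction of a heterodiene with an alkene.

I read the structures atom by atom. In `[CH2:7]=[C:6](C)[CH:8]=[O:4]`, C7 is a methylene end, double-bonded to C6. C6 carries a methyl group and is joined to C8. C8 carries one hydrogen and is double-bonded to O4. O4 has no other neighbour. So my chain of four is C7, C6, C8, O4. In `[CH2:1]=[CH:2]c1ccco1`, C1 is a methylene end, double-bonded to C2. C2 carries the furan ring.

Now the product, `C[C:6]1=[CH:8][O:4][C@H:2](c2ccco2)[CH2:1][CH2:7]1`. Its new ring holds six atoms: C6, C8, O4, C2, C1 and C7. C6 still carries the methyl group. C2 still carries the furan ring. I commit to the bookkeeping. Two bonds form: C7-C1 and O4-C2. The two methylene ends join in C7-C1. The oxygen joins the carbon with the furan ring in O4-C2. C6-C8 rises to a double bond. C7-C6 drops to a single bond. C8-O4 drops to a single bond. C1-C2 drops to a single bond. The transition state is endo, and its reacting atoms form a ring of six.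

I fix my terms now. The setting, unless another is named: electronic energy, B3LYP-D3(BJ)/def2-SVP, the gas phase, with a barrier measured from the complex of the two partners. The charges are IAO charges and the bond orders are of Wiberg's kind, in the IAO basis.

I watch two pairs of atoms: C7 with C1, and O4 with C2. Once 2% of the stretch of the path in which the bonds change lies behind, the electronic energy at B3LYP-D3(BJ)/def2-SVP in the gas phase has come to 8.9 kcal/mol above the complex of the two partners; C7-C1 measures 2.50 Å (bond order 0.09), O4-C2 measures 2.74 Å (0.03).

Where does the transition state lie? The transition state is reached at 34% of the stretch of the path in which the bonds change.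

How high is it? The calculation gives a barrier that comes to 19.3 kcal/mol above the complex of the two partners, in electronic energy at B3LYP-D3(BJ)/def2-SVP in the gas phase. Beside it stands a barrier that comes to 27.0 kcal/mol above the complex of the two partners, in electronic energy at ωB97M-V/def2-TZVP//B3LYP-D3(BJ)/def2-SVP in the gas phase.

How far have the two forming bonds come at that saddle point? The two forming bonds have made 35% of their change in bond order at the transition state, on average: by that measure (under 40% early, over 60% late) it is early; where it lies on the way, in per cent of the stretch, is another measure.

Which of C7-C1 and O4-C2 has come further there? At the transition state, C7-C1 is further along than O4-C2.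

Do the two bonds change together, or one after the other? Along the path C7-C1 changes before O4-C2. I pin that down bond by bond: C7-C1 reaches half of its change at 32% of the stretch of the path in which the bonds change, and O4-C2 reaches half of its change at 70% of that stretch. I note the profile as well. The path has a single stage.

I turn to O4 and C2 once more. Once 75% of the stretch of the path in which the bonds change lies behind, the electronic energy at B3LYP-D3(BJ)/def2-SVP in the gas phase has come to 9.6 kcal/mol above the complex of the two partners; C7-C1 measures 1.58 Å (bond order 0.93), O4-C2 measures 1.99 Å (0.52). The path goes on beyond the point at 75% of that stretch: the energy there is still 29.7 kcal/mol above the minimum at the product end of the path. The step as a whole has a -20.1 kcal/mol reaction energy between the minima at the two ends of the path, in electronic energy at B3LYP-D3(BJ)/def2-SVP in the gas phase.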